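What happens to each bond in the step `CC(=O)O[c:5]1nc[cH:1][n:4][n:6]1.CS[C:7]#[CH:3]>>CS[c:7]1[c:5](OC(C)=O)nc[cH:1][cH:3]1.[N:4]#[N:6]`, and how high is its barrier? C5-C7 and C1-C3 are the new bonds that form, while C5-N6 and N4-C1 are the bonds that break, and this releases N6 and N4 as dinitrogen. Partner A is `CC(=O)O[c:5]1nc[cH:1][n:4][n:6]1`, which bears C1, N4, C5 and N6, and partner B is `[CH:3]#[C:7]SC`, which bears C3 and C7. As drawn, from left to right, this step is a Diels-Alder reaction of a triazine or pyridazine with an alkyne in which dinitrogen leaves in the same kinetic step. From the saddle point the path followed at this level leads down to the aromatic ring and dinitrogen and passes the bicyclic adduct's geometry without stopping at a minimum.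

The ring of partner A has six atoms, three of them nitrogen. The acetoxy group sits on C5 and a hydrogen on C1; in partner B, the methylsulfanyl group sits on C7 and a hydrogen on C3. In the drawn product, C5 and C7 are neighbours in the new ring, so the acetoxy and methylsulfanyl groups stand on adjacent carbons, and C1 is joined to C3. Three questions are open. Do the two new bonds advance at one pace? Do the two ring bonds give way with them? Which partner gives electrons to the other?

The saddle point shows 2.50 Å for C5-C7 and 1.95 Å for C1-C3 and 1.36 Å for C5-N6 and 1.39 Å for N4-C1 at the transition state. The ring bonds start from C5-N6 measuring 1.33 Å at the reactant end of the path and N4-C1 measuring 1.33 Å. The new bonds end at C5-C7 measuring 1.41 Å at the product end of the path and C1-C3 measuring 1.40 Å.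

How far has each bond come? For this question, the charges are IAO charges and the bond orders are of Wiberg's kind, in the IAO basis, at B3LYP-D3(BJ)/def2-SVP. The bond order of C5-C7 at the transition state, 0.19, is smaller than that of C1-C3, 0.47, and the bond order of C5-N6 at the transition state, 1.27, and that of N4-C1, 1.22, are about the same. In terms of progress, C5-C7 has covered 14% of the way to its product bond order at the transition state, and C1-C3 has covered 33% of the way to its product bond order. For the ring bonds, C5-N6 has covered 10% of the way to its product bond order, and N4-C1 has covered 18% of the way to its product bond order. On average the four forming and breaking bonds stand at 19% of their change in bond order, and the saddle point is early.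

In what sequence do the bonds change? Along the path C1-C3 changes before C5-C7, and along the path C5-C7 changes before C5-N6. Along the path N4-C1 and C5-N6 change together, and the path runs in two stages through a single transition state, with no minimum between them.

Which partner gives electrons? Partner B has given up 0.11 e of charge at the transition state, and partner A has taken up 0.11 e of charge at the transition state. Turning to the frontier orbitals, the gap from the HOMO of partner B to the LUMO of partner A at B3LYP-D3(BJ)/def2-SVP, 3.8 eV, is smaller than the gap from the HOMO of partner A to the LUMO of partner B at B3LYP-D3(BJ)/def2-SVP, 6.7 eV.

How high is the climb to the saddle point? For the energies, unless something else is named, an energy here is an electronic energy at ωB97M-V/def2-TZVP on geometries from B3LYP-D3(BJ)/def2-SVP in the gas phase and a barrier is counted from the complex of the two partners. The calculation gives a 29.7 kcal/mol barrier above the complex of the two partners, in electronic energy at ωB97M-V/def2-TZVP//B3LYP-D3(BJ)/def2-SVP in the gas phase.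

What does it cost to bend each partner into shape? Here the electronic distortion energy of partner A at B3LYP-D3(BJ)/def2-SVP in the gas phase, 22.9 kcal/mol, is larger than that of partner B, 12.2 kcal/mol. The two bent partners meet with an electronic interaction energy of -18.1 kcal/mol between the two distorted partners at the transition state at B3LYP-D3(BJ)/def2-SVP in the gas phase.

Where does the step end? The path closes with a -98.7 kcal/mol reaction energy between the minima at the two ends of the path, in electronic energy at ωB97M-V/def2-TZVP//B3LYP-D3(BJ)/def2-SVP in the gas phase.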